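What is the barrier of the step `C[C:5]#[N+:1][CH-:8]/[CH:9]=[C:3](/c1cccc(Cl)c1)[CH3:4]>>C/[CH:5]=[N:1]/[CH:8]=[CH:9]\[C:3](c1cccc(Cl)c1)=[CH2:4]`, and how does its value depend on the kind of energy and the level of theory?

In the reactant, C5 carries a methyl group and is triple-bonded to N1, which bears a positive formal charge. N1 is bonded to C8, a carbon with one hydrogen and a negative formal charge. C8 is bonded to C9, and C9 is double-bonded to C3. C3 bears a meta-chlorophenyl group and the methyl carbon C4, which holds H4. As drawn, from left to right, this step is a [1,6] shift of hydrogen from a methyl group, cis to the dipole on the far carbon of the vinyl group, to the nitrile carbon of a C-vinyl nitrile ylide, giving a 2-azatriene. H4-C4 breaks and H4-C5 forms. C4-C3 rises to a double bond, C9-C8 rises to a double bond, C3-C9 drops to a single bond, and C5-N1 drops to a double bond.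

How high is the saddle point of this step? How far does that figure move with the kind of energy and with the level?

The level is ωB97M-V/def2-TZVP//B3LYP-D3(BJ)/def2-SVP in the gas phase, the energies are given in electronic energy and a barrier is counted from the reactant at its lowest located minimum, unless something else is named. On that convention, the step has a 13.9 kcal/mol barrier above the reactant at its lowest located minimum, in electronic energy at ωB97M-V/def2-TZVP//B3LYP-D3(BJ)/def2-SVP in the gas phase.

Zero-point energy is the vibrational energy that a molecule keeps even in its lowest vibrational state. With that term included, the calculation arrives at an 11.8 kcal/mol barrier above the reactant at its lowest located minimum, in electronic energy with zero-point energy at ωB97M-V/def2-TZVP//B3LYP-D3(BJ)/def2-SVP in the gas phase. Taken as a shift, at B3LYP-D3(BJ)/def2-SVP in the gas phase, electronic energy with zero-point energy in place of electronic energy lowers the barrier, counted from the reactant at its lowest located minimum, by 2.1 kcal/mol. Next comes a 10.8 kcal/mol barrier above the reactant at its lowest located minimum, in enthalpy at ωB97M-V/def2-TZVP//B3LYP-D3(BJ)/def2-SVP in the gas phase. As a shift, at B3LYP-D3(BJ)/def2-SVP in the gas phase, enthalpy in place of electronic energy lowers the barrier, counted from the reactant at its lowest located minimum, by 3.1 kcal/mol. The step then shows a 13.7 kcal/mol barrier above the reactant at its lowest located minimum, in free energy (harmonic, 1 atm) at ωB97M-V/def2-TZVP//B3LYP-D3(BJ)/def2-SVP in the gas phase. The treatment of the low modes comes next, with a 13.1 kcal/mol barrier above the reactant at its lowest located minimum, in free energy (low modes after Grimme, 1 atm) at ωB97M-V/def2-TZVP//B3LYP-D3(BJ)/def2-SVP in the gas phase. Seen as a shift, at B3LYP-D3(BJ)/def2-SVP in the gas phase, free energy (low modes after Grimme, 1 atm) in place of electronic energy moves the barrier, counted from the reactant at its lowest located minimum, by 0.8 kcal/mol: the two values count as about the same. The standard state is the remaining term, and the harmonic treatment gives a 13.7 kcal/mol barrier above the reactant at its lowest located minimum, in free energy (harmonic, 1 M) at ωB97M-V/def2-TZVP//B3LYP-D3(BJ)/def2-SVP in the gas phase. With the low modes treated as before, the step has a 13.1 kcal/mol barrier above the reactant at its lowest located minimum, in free energy (low modes after Grimme, 1 M) at ωB97M-V/def2-TZVP//B3LYP-D3(BJ)/def2-SVP in the gas phase.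

What becomes of the barrier when the geometries stay and the electronic energy is taken at other levels? Level after level on the same structures (the saddle point and the minima on both sides, from B3LYP-D3(BJ)/def2-SVP), the barrier in electronic energy above the reactant at its lowest located minimum in the gas phase reads 12.6 kcal/mol at B3LYP-D3(BJ)/def2-SVP, 15.5 kcal/mol at M06-2X/def2-TZVP, 12.8 kcal/mol at ωB97X-D/6-311+G(d,p), 12.3 kcal/mol at ωB97X-D/def2-SVP and 13.9 kcal/mol at ωB97M-V/def2-TZVP. One shift at a time, going from B3LYP-D3(BJ)/def2-SVP to M06-2X/def2-TZVP//B3LYP-D3(BJ)/def2-SVP, in electronic energy in the gas phase, raises the barrier, counted from the reactant at its lowest located minimum, by 2.9 kcal/mol. Next, going from B3LYP-D3(BJ)/def2-SVP to ωB97X-D/6-311+G(d,p)//B3LYP-D3(BJ)/def2-SVP, in electronic energy in the gas phase, moves the barrier, counted from the reactant at its lowest located minimum, by 0.2 kcal/mol: the two values count as about the same. Finally, going from B3LYP-D3(BJ)/def2-SVP to ωB97X-D/def2-SVP//B3LYP-D3(BJ)/def2-SVP, in electronic energy in the gas phase, moves the barrier, counted from the reactant at its lowest located minimum, by 0.3 kcal/mol: the two values count as about the same.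

Where does the step lead? The path ends with a -16.8 kcal/mol reaction energy between the minima at the two ends of the path, in electronic energy at B3LYP-D3(BJ)/def2-SVP in the gas phase. It also has a -24.4 kcal/mol reaction energy between the minima at the two ends of the path, in electronic energy at ωB97M-V/def2-TZVP//B3LYP-D3(BJ)/def2-SVP in the gas phase.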